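`CC(C)O/[CH:5]=[CH:7]\[CH2:1][O:6][C:9]#[N:2]>>CC(C)O[C@@H:5]([CH:7]=[CH2:1])[N:2]=[C:9]=[O:6]`

`Clc1cccc(/[CH:5]=[CH:7]\[CH2:1][O:6][C:9]#[N:2])c1>>Clc1cccc([C@H:5]([N:2]=[C:9]=[O:6])[CH:7]=[CH2:1])c1`

The pair shown is made of two reactions of a single class: from left to right as drawn, a [3,3]-sigmatropic rearrangement of an allylic cyanate or thiocyanate to an isocyanate or isothiocyanate each time.

Same in both: the six labelled atoms C5, C7, C1, O6, C9 and N2, and every bond change among them, so the isopropoxy member and the 3-chlorophenyl member get one account. Left-hand side: an open chain ending in a cyanate. C5 is double-bonded to C7, C7 is bonded to the methylene carbon C1, C1 carries O6, O6 is bonded to C9, and C9 is triple-bonded to N2. Right-hand side: an isocyanate attached through N2 to C5, with a vinyl group on C5 as well. The new bond is N2-C5. The bond that is gone is O6-C1. C1-C7 rises to a double bond. C7-C5 drops to a single bond. C9-O6 rises to a double bond. N2-C9 is triple on the left-hand side and double on the right-hand side.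

The one changed group stands on C5: in the isopropoxy member an isopropoxy group, bound through its oxygen; in the 3-chlorophenyl member a 3-chlorophenyl group, bound through a ring carbon. C5 has bonds that change, so on each side the group sits directly on such an atom: on the left-hand side on a doubly bonded carbon, on the right-hand side on the carbon carrying N2.

The four numbers rest on the structures optimised at B3LYP-D3(BJ)/def2-SVP; for both members the reaction energy is taken between the reactant and the product, each at its lowest located minimum, right-hand side less left-hand side; the reaction energies compared are electronic ones, for the gas phase; a difference of 1.0 kcal/mol or less is too close to call; above that, the lower reaction energy is the more negative or less positive one. The reaction energies at B3LYP/def2-SVP are -25.0 kcal/mol (the isopropoxy member) and -27.3 kcal/mol (the 3-chlorophenyl member); the 3-chlorophenyl member's reaction energy is the lower of the two, by 2.3 kcal/mol. For the reaction energy at B3LYP-D3(BJ)/def2-SVP the calculation returns -25.0 kcal/mol for the isopropoxy member and -27.7 kcal/mol for the 3-chlorophenyl member: the 3-chlorophenyl member is lower in reaction energy by 2.7 kcal/mol. On paper, the 3-chlorophenyl member's reaction forwards and the isopropoxy member's backwards add up to an exchange, whose energy is the 3-chlorophenyl member's reaction energy less the isopropoxy member's. Between B3LYP/def2-SVP and B3LYP-D3(BJ)/def2-SVP the shifts in reaction energy are 0.0 kcal/mol for the isopropoxy member, -0.4 kcal/mol for the 3-chlorophenyl member; with its sign, the difference is -2.3 kcal/mol before and -2.7 kcal/mol after the change, 0.4 kcal/mol apart. For this class the count runs over 206 pairs, which draw on 148 reactions: this change of level shifts a reaction energy by 1.0 kcal/mol and the difference within a pair by 0.7 kcal/mol, median sizes; in eight pairs out of ten the difference changes by at most 1.4 kcal/mol; a lower member is named at B3LYP/def2-SVP in 144 pairs; at B3LYP-D3(BJ)/def2-SVP that member stays lower in 125, gives way in none, and the call is too close in 19; that count includes this pair. In the case of one more pair from this class, take the difference at B3LYP-D3(BJ)/def2-SVP to be its value at B3LYP/def2-SVP: within 1.4 kcal/mol of that value eight times out of ten; in 125 of the 144 ranked pairs the lower member stays the same; one reaction energy alone shifts by 1.0 kcal/mol in the median, more than the 0.7 kcal/mol of a difference but short of double; agreement between the two settings is counted; the accuracy of either level is a separate matter. This pair's own difference changes by 0.4 kcal/mol between the two settings, within the rule's 1.4 kcal/mol; the ranking is the same both times: the 3-chlorophenyl member lies lower at B3LYP/def2-SVP and at B3LYP-D3(BJ)/def2-SVP.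

How often such an estimate holds was counted on some computed cases of the class; for further cases it may hold less often.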